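The bonds to be made in `CC(=O)[C:4]#[N+:2][S-:9].C1C[C:5](=[O:8])C1>>CC(=O)[C:4]1=[N:2][S:9][C:5]2(CCC2)[O:8]1` are C4-O8 and S9-C5, and the bonds that change order are C4-N2 and O8-C5.

The step drawn here, read from left to right, is a 1,3-dipolar cycloaddition of a nitrile sulfide to a carbonyl group.

What is the first molecule? In `CC(=O)[C:4]#[N+:2][S-:9]` the reacting part is a chain of three atoms: C4 is joined to N2 by a triple bond, and N2 is joined to S9 by a single bond. The structure is drawn with a formal positive charge on N2 and a formal negative charge on S9. Beyond N2, C4 bears one group, an acetyl group, attached through its carbonyl carbon. The atoms of that acetyl group carry no labels, and none of its bonds changes as drawn. S9 is bonded to N2 alone.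

What is the second molecule? It is cyclobutanone, `[O:8]=[C:5]1CCC1`, a four-membered ring of carbon atoms. C5 is the ring carbon that bears O8 through a double bond. The other three ring atoms are methylene groups, and the ring carries no substituent.

Which atom pairs with which? The two ends of the chain, C4 and S9, are the atoms that take new partners from the carbonyl group. C4 pairs with O8, and S9 pairs with C5. The drawn triple bond C4-N2 becomes a drawn double bond, and O8-C5 drops to a single bond.

What is new in the product? A five-membered ring of C4, N2, S9, C5 and O8 is new. C4 now bears the acetyl group, N2 and O8. S9 bears N2 and C5. C5 bears O8, S9 and two methylene groups of the four-membered ring, and it is the spiro atom shared by both rings. The product is drawn with no formal charges.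

In this class two molecules meet at the saddle point; level, geometries and harmonic frequencies: B3LYP-D3(BJ)/def2-SVP, gas phase; both barriers count from the separated molecules.

Added here is the change in zero-point energy, the energy that a molecule's vibrations keep even at absolute zero.

This reaction's barrier: 4.2 kcal/mol in electronic energy, 5.7 kcal/mol with zero-point energy; the correction is +1.5 kcal/mol.

In the 42 reactions counted for this class the median correction is +1.2 kcal/mol, four in five from +0.9 kcal/mol to +1.8 kcal/mol.

Among these reactions a correction of +1.2 kcal/mol brought the electronic barrier to the one with zero-point energy, within a margin of 0.6 kcal/mol, in at least four cases in five.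

Here: 5.4 kcal/mol by the sum, 5.7 kcal/mol by the calculation: 0.3 kcal/mol apart, inside the margin.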